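The atoms, their bonds and the ring skeletons stay the same on both sides of this step, and start and end share a single drawing: `c1cc[cH:7][c:4]2c1cc[cH:3][c:2]2-[c:5]1[c:9]2c(ncnc2[NH2:1])n(CC(C)(CO)C)[n:6]1`. A pyrazole ring is fused to a pyrimidine ring, and the two share C9 and one further carbon. The pyrimidine carbon bonded to C9 carries an amino group, and H1 is one of its hydrogens. The pyrazole nitrogen bonded to N6 carries a side chain: a methylene group leads to a carbon with two methyl groups and a hydroxymethyl group. C5, the pyrazole carbon between N6 and C9, is bonded to C2 of a naphthalene unit. Both geometries and energies stem from the neural network potential OrbMol v2. The bond C2-C5 is the axis of the motion, and the naphthalene unit turns on it while the fused pair of rings stays in place. The step is a turn about the bond between two aromatic rings, through the plane. Of the four atoms beside the axis, C9 belongs to a fused ring, N6 is bare, C4 belongs to a fused ring and C3 bears a hydrogen. H7 belongs to the naphthalene carbon bonded to C4, on the far side of the ring fusion from C2, and it therefore travels with C4. H3 is the hydrogen on C3.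

The drawing leaves several matters open. Which pairing of neighbours does the crossing take? Which hydrogens meet their partners there, and at what distances? How far does the twist travel, and what happens to the axis and to the angles at its ends? What does the crossing cost, and how do the two ends compare in energy?

In the flat form C4 lines up with N6, and C3 with C9. Only this passage was computed, not the one that brings C4 past C9. Where C4 passes N6, H7···N6 closes to 2.16 Å in the transition state. Where C3 passes C9, H3···H1 closes to 1.73 Å in the transition state. The twist of one ring against the other reads 15° at the saddle, against about 55° before the turn and about 55° after the turn. The dihedral angle C4-C2-C5-C9 is 165° at the saddle point. C2-C5 moves from 1.48 Å before the turn to 1.49 Å at the transition state and to 1.48 Å after the turn. The angle C3-C2-C5 goes from 118° through 119° at the transition state to 118°. Barriers count from the starting minimum, in gas-phase electronic energy. The passage from the first minimum demands a climb of 13.1 kcal/mol to the saddle point. The path was followed from one initial conformer. End minus start comes to 0.4 kcal/mol, and the two count as level. The potential approximates ωB97M-V/def2-TZVPD.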